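What do people mean by "the barrier" of a step like this one, when I keep meeting several different numbers for it?

Two bonds break in `COC(=O)[C:1]1=[C:2](C(C)=O)[N:7](C)[C:9](=[O:4])[C:10]1=[O:3]>>COC(=O)[C:1](/[C:2](C(C)=O)=[N:7]/C)=[C:10]=[O:3].[C-:9]#[O+:4]`: N7-C9 and C9-C10. Those two bonds hold C9 in the ring, and C9 leaves with O4 as carbon monoxide. The reactant is a five-membered ring that carries a methyl group on nitrogen, an acetyl group and a methyl ester. The acetyl group stands on C2 and the ester group on C1. In the open chain that remains, N7-C2 rises to a double bond, C1-C2 drops to a single bond and C10-C1 rises to a double bond, while in the carbon monoxide C9-O4 rises to a triple bond. As drawn, C10 ends up double-bonded to both O3 and C1.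

As drawn, from left to right, this step is a loss of carbon monoxide from a pyrrole-2,3-dione to an imidoylketene.

A single saddle point stands between these two ends, and your question comes down to how we describe its height. How high is it? What becomes of that height when the kind of energy changes, when the functional and basis set change, or when a continuum medium is added? Each of these is a separate choice, and every number has to be read together with its choices.

We need a convention before any number can mean anything. Energies are given in electronic energy at ωB97M-V/def2-TZVP//B3LYP-D3(BJ)/def2-SVP in the gas phase, unless something else is named, and a barrier is counted from the reactant at its lowest located minimum. On that convention, the reactant has to pass a barrier in electronic energy above the reactant at its lowest located minimum at ωB97M-V/def2-TZVP//B3LYP-D3(BJ)/def2-SVP in the gas phase that comes to 40.5 kcal/mol.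

That number belongs to the bare electronic energy. Now walk through the kinds of energy, keeping the same saddle point and the same reactant. The first addition brings a barrier in electronic energy with zero-point energy above the reactant at its lowest located minimum at ωB97M-V/def2-TZVP//B3LYP-D3(BJ)/def2-SVP in the gas phase that comes to 37.1 kcal/mol. The next stop is a barrier in enthalpy above the reactant at its lowest located minimum at ωB97M-V/def2-TZVP//B3LYP-D3(BJ)/def2-SVP in the gas phase that comes to 37.9 kcal/mol.

The free energy of activation is the difference in Gibbs free energy between the saddle point and the reactant, the quantity that enters the rate of the step. For this step the calculation arrives at a barrier in free energy (harmonic, 1 atm) above the reactant at its lowest located minimum at ωB97M-V/def2-TZVP//B3LYP-D3(BJ)/def2-SVP in the gas phase that comes to 35.8 kcal/mol. Handling the low modes differently yields a barrier in free energy (low modes after Grimme, 1 atm) above the reactant at its lowest located minimum at ωB97M-V/def2-TZVP//B3LYP-D3(BJ)/def2-SVP in the gas phase that comes to 36.2 kcal/mol. The standard state is the last choice of this kind, and changing it leaves us with a barrier in free energy (harmonic, 1 M) above the reactant at its lowest located minimum at ωB97M-V/def2-TZVP//B3LYP-D3(BJ)/def2-SVP in the gas phase that comes to 35.8 kcal/mol, and beside it a barrier in free energy (low modes after Grimme, 1 M) above the reactant at its lowest located minimum at ωB97M-V/def2-TZVP//B3LYP-D3(BJ)/def2-SVP in the gas phase that comes to 36.2 kcal/mol.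

Next comes the method used for the energy. Keeping the structures of the saddle point and of the minima on both sides as B3LYP-D3(BJ)/def2-SVP gave them, the barrier in electronic energy above the reactant at its lowest located minimum in the gas phase is 43.5 kcal/mol at B3LYP-D3(BJ)/def2-SVP, 40.8 kcal/mol at B3LYP-D3(BJ)/6-31G(d), 42.4 kcal/mol at M06-2X/6-31G(d), 49.9 kcal/mol at ωB97X-D/def2-SVP and 40.5 kcal/mol at ωB97M-V/def2-TZVP. Two of those gaps can be spelled out. Set against B3LYP-D3(BJ)/def2-SVP, B3LYP-D3(BJ)/6-31G(d)//B3LYP-D3(BJ)/def2-SVP lowers the barrier, counted from the reactant at its lowest located minimum, by 2.6 kcal/mol, both in electronic energy in the gas phase. Set against B3LYP-D3(BJ)/def2-SVP, ωB97X-D/def2-SVP//B3LYP-D3(BJ)/def2-SVP raises the barrier, counted from the reactant at its lowest located minimum, by 6.4 kcal/mol, both in electronic energy in the gas phase.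

Last comes the medium. Going from the gas phase to a conductor-like polarizable continuum model of acetonitrile at B3LYP-D3(BJ)/def2-SVP, in electronic energy, raises the barrier, counted from the reactant at its lowest located minimum, by 4.7 kcal/mol, and going from the gas phase to the SMD (solvation model based on density) continuum model of acetonitrile at B3LYP-D3(BJ)/def2-SVP, in electronic energy, raises the barrier, counted from the reactant at its lowest located minimum, by 6.5 kcal/mol. Likewise, going from the gas phase to a conductor-like polarizable continuum model of toluene at B3LYP-D3(BJ)/def2-SVP, in electronic energy, raises the barrier, counted from the reactant at its lowest located minimum, by 2.6 kcal/mol, and going from the gas phase to the SMD (solvation model based on density) continuum model of toluene at B3LYP-D3(BJ)/def2-SVP, in electronic energy, raises the barrier, counted from the reactant at its lowest located minimum, by 4.1 kcal/mol.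

Where does the path end, with the carbon monoxide gone? The step has a 34.9 kcal/mol reaction energy in electronic energy between the minima at the two ends of the path at B3LYP-D3(BJ)/def2-SVP in the gas phase. The same step has a 25.4 kcal/mol reaction energy in electronic energy between the minima at the two ends of the path at ωB97M-V/def2-TZVP//B3LYP-D3(BJ)/def2-SVP in the gas phase.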